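Which groups sit on the reacting atoms of `CCC[N:5]([CH:3]=[O:2])[Si:7](C)(C)C>>CCC/[N:5]=[CH:3]/[O:2][Si:7](C)(C)C`? In the reactant, N5 bears a propyl chain, the formyl carbon C3 and Si7, the silicon of a trimethylsilyl group. C3 carries one hydrogen and a double bond to O2, and O2 has no other neighbour.

The step drawn here, read from left to right, is a 1,3-shift of a silyl group from nitrogen to oxygen.

What kind of molecule stands on each side? The reactant is a neutral formamide with no hydrogen on its nitrogen, and the product is a neutral isomer of it. Neither side holds a ring or a formal charge.

Which bonds change between the labelled atoms? Si7-N5 breaks and Si7-O2 forms. N5-C3 rises to a double bond, and C3-O2 drops to a single bond.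

What does each reacting atom bear in the product? O2 links C3 to the trimethylsilyl group, and N5 holds the propyl chain beside its double bond to C3.

Geometries from B3LYP-D3(BJ)/def2-SVP; on them electronic energies in the gas phase, barriers from the reactant at its lowest located minimum. This step's barrier reads 21.3 kcal/mol at B3LYP-D3(BJ)/def2-SVP and 20.8 kcal/mol at B3LYP-D3(BJ)/def2-TZVP, a move by -0.5 kcal/mol. Among the 185 steps of its class computed alike the median move is -0.5 kcal/mol; between -0.9 kcal/mol and -0.2 kcal/mol lie eight of ten: this step lies inside that span. The rule to carry over to a next step of this class computed alike: barrier at B3LYP-D3(BJ)/def2-SVP plus the class's median gives the barrier at B3LYP-D3(BJ)/def2-TZVP, within 0.4 kcal/mol for eight of ten or more of the steps counted. For this step the sum of 21.3 kcal/mol and the median is 20.8 kcal/mol; the barrier at B3LYP-D3(BJ)/def2-TZVP is 20.8 kcal/mol, 0.0 kcal/mol away, within the allowance; without the median the distance is 0.5 kcal/mol. None of the 185 steps counted is this step.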